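A: The drawing comes first: `S(=O)(c1ccc([C@@H](NC(=O)C)C(=O)N(C[CH:3]=[CH2:8])c2scc([c:7]2)-c2cc(C#N)cc(F)c2OC)cc1)(CC)=O>>c1cc(ccc1S(CC)(=O)=O)[C@@H](NC(=O)C)C(=O)N1C[C@@H:3]([CH2:8])[c:7]2c1scc2-c1c(OC)c(cc(c1)C#N)F`. C7 is the thiophene carbon with the open valence. Its ring neighbours are the carbon bearing the amide nitrogen and the carbon bearing a phenyl ring with cyano, fluoro and methoxy groups.

B: And what sits on C3?

A: C3 is the inner carbon of the allyl group on that same nitrogen, and it carries one hydrogen. C8 is the terminal methylene carbon. The new ring holds C7, C3, the allyl methylene carbon, the nitrogen and the thiophene carbon bearing that nitrogen.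

B: Which bonds change?

A: C3-C7 forms, and C8-C3 becomes a single bond. In the product the open valence sits on C8. As drawn, the step is an attack of an aryl radical on an allyl group that makes a five-membered ring.

B: How far apart are C3 and C7 at the saddle, and how long is C8-C3 there?

A: The optimised structures have C8-C3 measuring 1.32 Å at the reactant end. Beside it stand C8-C3 measuring 1.35 Å in the transition structure and C3-C7 measuring 2.27 Å at the transition state.

B: And the two bonds once the ring is closed?

A: The computed values are C3-C7 measuring 1.52 Å at the path's end and C8-C3 measuring 1.49 Å at the path's product end.

B: How large is the barrier?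

A: Both geometries and energies are those of a neural network potential, OrbMol v2. For the energies, values are gas-phase electronic energy, counted from the starting minimum. The ring closure has a barrier that comes to 10.2 kcal/mol. The path started from one initial conformer.

B: Where does the step finish?

A: The calculation assigns it a reaction energy that comes to -24.1 kcal/mol from one end of the path to the other. The potential mimics ωB97M-V with def2-TZVPD.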